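Which bonds are made and broken in this step, `Fc1c(F)c(F)c(C(c2c(F)c(F)c(F)c(F)c2F)[S@@H+:1][SiH2-:3])c(F)c1F>>Fc1c(F)c(F)c(C(c2c(F)c(F)c(F)c(F)c2F)[S:1][SiH3:3])c(F)c1F`?

Si3-H1 forms and S1-H1 breaks: those are the bonds drawn as made and broken. As drawn, from left to right, this step is a shift of a hydrogen from sulfur to silicon in the Lewis adduct of a silylene with a single thiol molecule, the second half of the insertion into the S-H bond, computed in the gas phase.

Start with the left-hand structure and take the sulfur, S1. It carries a formal positive charge and has three neighbours: H1, Si3 and a carbon. That carbon bears one hydrogen and two pentafluorophenyl rings. Each ring has six carbons, five of them carrying a fluorine and the sixth bonded to the carbon that holds S1. The rings therefore stand one atom away from the sulfur, and no ring atom is among the labelled reacting atoms.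

Now take the silicon, Si3. Its neighbours are S1 and two hydrogens, and it carries a formal negative charge, with a lone pair in the drawing. The two formal charges sit on directly bonded atoms and cancel, so the reactant is neutral overall.

H1 is the one hydrogen on S1. Its partner on the left is S1 and its partner on the right is Si3, and these two atoms are bonded to each other in the drawing, so the hydrogen changes partner between neighbouring atoms.

What is new in the product is the Si3-H1 bond. Si3 now bears three hydrogens and S1, S1 now has two neighbours, Si3 and the carbon, and neither atom has a formal charge.

The two barriers told here count from the reactant at its lowest located minimum; in this class one molecule passes through the saddle point; all at B3LYP-D3(BJ)/def2-SVP, geometries and harmonic frequencies too, as an ideal gas at 298.15 K and 1 atm. Zero-point energy, thermal enthalpy and entropy all change on the way up; the first two changes, and minus the temperature times the third, make the electronic barrier a free energy of activation. For this step the calculation gives 15.2 kcal/mol in electronic energy and 12.6 kcal/mol in free energy: its correction is -2.6 kcal/mol. The entropy term alone comes to -0.2 kcal/mol: a single molecule keeps its translation and nearly all its rotation on the way to the saddle point. -2.2 kcal/mol is the median correction over 141 of the class's steps, and -2.8 kcal/mol to -1.7 kcal/mol holds four in five of them; the step told here lies inside that range. To estimate a further step of this class, take 2.2 kcal/mol off its electronic barrier and expect to be within 0.6 kcal/mol, as for at least four in five counted steps. Tried on this step: 15.2 kcal/mol with 2.2 kcal/mol taken off comes to 13.0 kcal/mol; the calculation gives 12.6 kcal/mol: 0.4 kcal/mol off, inside the margin.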